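Question: for the ring closure between `C=CC[N+:2](=[CH2:6])[O-:7]` and `CCOC(=O)[C:8]#[CH:5]`, how high is the barrier, and what does each level of theory make of it when the structures are kept as they were optimised?

Answer. Start with the bonds. Two new bonds are needed: C6-C5 forms between the methylene carbon on nitrogen and the terminal alkyne carbon, and O7-C8 forms between the negatively charged oxygen and the alkyne carbon that bears the ethyl ester group. Within the two partners, C6-N2 drops to a single bond, and the triple bond C5-C8 is drawn as a double bond in the product. No bond is broken outright. The allyl group on N2 and the ester group on C8 are carried along unchanged. The product is `C=CC[N:2]1[CH2:6][CH:5]=[C:8](C(=O)OCC)[O:7]1`, in which N2, C6, C5, C8 and O7 make up a ring of five atoms as drawn. At the saddle point the reacting atoms likewise form a ring of five atoms.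

Three things are open. How high does the saddle point lie above the two separate molecules? What do the other levels give on the same set of structures? And by how much does each of them differ from the level of the geometry?

One convention is needed before any energy appears: energies are given in electronic energy at B3LYP-D3(BJ)/def2-SVP in the gas phase, unless something else is named, and a barrier is counted from the separated molecules. All structures, the saddle point and the minima on both sides, were optimised at that level, and every other level is a single point on them.

For the geometry's own level the calculation finds a 2.4 kcal/mol barrier in electronic energy above the separated molecules at B3LYP-D3(BJ)/def2-SVP in the gas phase. Next in the order of names, on the same basis set, stands a 0.7 kcal/mol barrier in electronic energy above the separated molecules at PBE0-D3(BJ)/def2-SVP//B3LYP-D3(BJ)/def2-SVP in the gas phase. Turning to another family of levels, the same structures yield a 4.8 kcal/mol barrier in electronic energy above the separated molecules at M06-2X/6-31G(d)//B3LYP-D3(BJ)/def2-SVP in the gas phase. Its companion is a 7.8 kcal/mol barrier in electronic energy above the separated molecules at M06-2X/6-311+G(d,p)//B3LYP-D3(BJ)/def2-SVP in the gas phase. Then comes an 8.4 kcal/mol barrier in electronic energy above the separated molecules at ωB97X-D/6-311+G(d,p)//B3LYP-D3(BJ)/def2-SVP in the gas phase. The series of barriers closes with an 8.4 kcal/mol barrier in electronic energy above the separated molecules at ωB97M-V/def2-TZVP//B3LYP-D3(BJ)/def2-SVP in the gas phase.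

The reaction energy is a separate matter. What does forming the ring give back? At the level of the geometry the computed result is a reaction energy in electronic energy between the separate, relaxed molecules of the two sides at B3LYP-D3(BJ)/def2-SVP in the gas phase that comes to -54.3 kcal/mol.

Now the shifts against the geometry's own level, taken in the same order of levels. In electronic energy in the gas phase, the change from B3LYP-D3(BJ)/def2-SVP to PBE0-D3(BJ)/def2-SVP//B3LYP-D3(BJ)/def2-SVP lowers the barrier, counted from the separated molecules, by 1.8 kcal/mol. In electronic energy in the gas phase, the change from B3LYP-D3(BJ)/def2-SVP to M06-2X/6-31G(d)//B3LYP-D3(BJ)/def2-SVP raises the barrier, counted from the separated molecules, by 2.3 kcal/mol. In electronic energy in the gas phase, the change from B3LYP-D3(BJ)/def2-SVP to M06-2X/6-311+G(d,p)//B3LYP-D3(BJ)/def2-SVP raises the barrier, counted from the separated molecules, by 5.4 kcal/mol. In electronic energy in the gas phase, the change from B3LYP-D3(BJ)/def2-SVP to ωB97X-D/6-311+G(d,p)//B3LYP-D3(BJ)/def2-SVP raises the barrier, counted from the separated molecules, by 6.0 kcal/mol. In electronic energy in the gas phase, the change from B3LYP-D3(BJ)/def2-SVP to ωB97M-V/def2-TZVP//B3LYP-D3(BJ)/def2-SVP raises the barrier, counted from the separated molecules, by 6.0 kcal/mol.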